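I start with the groups in the scheme `CO[C:5]1=[C:10](C)[C@@H:11]2[CH:6]=[C:7](C)[C@H:1]1[O:3][C:8]2=O>>CO[c:5]1[cH:1][c:7](C)[cH:6][cH:11][c:10]1C.O=[C:8]=[O:3]`. C5 carries a methoxy group and C10 a methyl group, and a double bond joins those two carbons. C5 is bonded to C1, which carries one hydrogen, and C10 is bonded to C11, which carries one hydrogen as well. C7, the other neighbour of C1, carries a methyl group and is double-bonded to C6, and C6, which has a hydrogen of its own, closes the circuit back to C11. The reactant is built on a six-membered ring of carbon atoms. Across that ring runs an ester link: C1 bears O3, O3 is bonded to C8, C8 is the carbonyl carbon with its own doubly bound oxygen, and C8 is bonded to C11. In the reaction, C11-C8 breaks and C1-O3 breaks in the same step, and the ester link comes away from the ring as a single molecule. C8 now bears two oxygens, O3-C8 rises to a double bond, and the molecule that leaves is carbon dioxide. The carbon ring becomes a benzene ring, in which C1 and C11 each bear a hydrogen and no other group.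

The numbers of 47 reactions of our own computing, each, as drawn, a retro-Diels-Alder loss of carbon dioxide from the bicyclic adduct of a 2-pyrone and an alkyne, stand together on a card (a summary in numbers, counted over reactions of one class) of this reaction's class; without exception they start from the adduct of 2-pyrone, or a 2-pyrone with one group at position 3, 4, 5 or 6, and a disubstituted alkyne; each holds 11 to 15 non-hydrogen atoms in all. The setting: electronic energy, ωB97M-V/def2-TZVP//B3LYP-D3(BJ)/def2-SVP, the gas phase; a barrier is measured from the minimum at the reactant end of the path. Eight of ten barriers of the card lie between 16.9 kcal/mol and 21.3 kcal/mol; the median is 19.2 kcal/mol. The card checks itself: one member is left out and estimated by the median of the rest, and so each in turn; the mean miss is 1.9 kcal/mol, and 68% of the members are met within two kcal/mol. For this reaction the estimate, the median of the other members, is 19.2 kcal/mol. The barrier that the calculation finds for this reaction is 20.5 kcal/mol. This barrier lies inside the span in which eight of ten of the card's barriers lie. By 1.3 kcal/mol the estimate is too low: a miss smaller than the card's mean error, 1.9 kcal/mol. At the saddle point, eight of ten of the card's reactions show C11-C8 at 1.67 Å to 1.81 Å; estimate 1.74 Å, calculation 1.71 Å; eight of ten of the card's reactions show C1-O3 at 1.88 Å to 1.96 Å; estimate 1.93 Å, calculation 1.93 Å.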